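A: The forecaster saw only the structures, the bonds that change, the level, the medium and the question, and no number of the calculation. The step as drawn: `[C@@H](n1ccc2ccccc21)([C@H](C[N:1](CCC[CH2:3][Br:4])Cc1ccncc1)O)c1ccccc1>>c1ccc2ccn(c2c1)[C@@H](c1ccccc1)[C@@H](O)C[N+:1]1([CH2:3]CCC1)Cc1ccncc1.[Br-:4]`.

B: What kind of step is that?

A: As drawn, the step is a ring closure in which an amine displaces bromide from its own chain.

B: What can anyone read off the drawing?

A: N1 bears three carbon groups. A four-carbon chain links N1 to Br4, and C3 is the carbon bonded to Br4. N1-C3 forms and C3-Br4 breaks. The product carries a five-membered ring with a formal positive charge on its nitrogen, next to a bromide anion.

B: What did the forecaster make of the charges?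

A: The forecaster reasoned that a neutral molecule would give separated charges here. It reasoned that in the gas phase only electrostatic attraction and nearby polar groups would stabilise the developing ion pair. The forecaster expected this charge separation to cost energy.

B: What would ease the step, and what would hinder it?

A: The forecaster judged that a primary carbon and a good, polarisable leaving group should ease it. It thought the nitrogen a fairly strong nucleophile. It expected the pyridylmethyl and hydroxyl groups to weaken that nucleophile slightly. It reasoned that the short tether should add some cost by preventing a linear arrangement of N1, C3 and Br4, a mistaken premise, since a tether of this length lets these atoms lie nearly in line. The forecaster argued that the hydroxyl group could stabilise the departing bromide.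

B: And the transition state?

A: The forecaster pictured a late, product-like transition state. It reasoned that C3-Br4 should be greatly stretched there to build charge on the leaving group. It expected N1-C3 to be fairly short.

B: Now the calculation.

A: Both energies and geometries were produced by a neural network potential, OrbMol v2. For all that comes, values are gas-phase electronic energy, measured from the minimum on the reactant side.

B: How high does the barrier lie?

A: The step costs a 27.3 kcal/mol barrier; the blind guess of 24.0 kcal/mol for the barrier lay 3.3 kcal/mol too low. The path started from a single starting conformer.

B: And the balance of the step?

A: Beside the barrier stands a reaction energy of -5.4 kcal/mol between the minima at either end, with the products still together as an ion pair.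

B: Take the breaking bond.

A: The optimised structures have a C3-Br4 length of 1.95 Å at the start of the path. Next comes C3-Br4 measuring 2.53 Å at the saddle point; the guess of 2.55 Å for C3-Br4 was 0.02 Å too long.

B: And the new bond?

A: The calculation returns N1-C3 of length 1.53 Å at the product end. Beside that stands N1-C3 measuring 2.01 Å in the transition structure; the guess of 2.05 Å for N1-C3 proved 0.04 Å too long. The potential mimics ωB97M-V in def2-TZVPD.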